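`F[B-:1](F)([CH2:2][CH:7]=[CH2:8])[N+:5](C1CC1)=[CH2:6]>>F[B:1](F)[N:5](C1CC1)[CH2:6][CH2:8][CH:7]=[CH2:2]`

`COC(=O)C[N+:5]([B-:1](F)(F)[CH2:2][CH:7]=[CH2:8])=[CH2:6]>>COC(=O)C[N:5]([B:1](F)F)[CH2:6][CH2:8][CH:7]=[CH2:2]`

Each of the two reactions drawn here, read from left to right, is a transfer of the allyl group from boron to the imine carbon within the adduct of an allylborane with an imine, over a ring of six, giving an aminoborane.

In both reactions the framework is one and the same: B1 bears a negative formal charge, two fluorine atoms and an allyl chain that runs from C2 through C7 to C8, with a double bond between C7 and C8. B1 is also bonded to N5, which bears a positive formal charge and a double bond to the methylene carbon C6. Across this framework C8-C6 forms and C2-B1 breaks, in the same step, and the six atoms B1, C2, C7, C8, C6 and N5 make up the ring. As drawn, C8-C7 drops to a single bond, C7-C2 rises to a double bond and N5-C6 drops to a single bond. The one group that is changed stands on N5: the cyclopropyl member has a cyclopropyl ring there, joined through one of its carbons, and the (methoxycarbonyl)methyl member has a methylene carbon that carries a methyl ester. N5 is itself a ring atom and neighbour to C6, the carbon at which the new bond closes; the changed group lies outside the ring of six. The products are neutral aminoboranes: N5 carries B1 with its two fluorine atoms, the changed group, and a chain from C6 through C8 and C7 to C2, which ends in a double bond between C7 and C2.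

The two barriers have the same kind of zero: the reactant at its lowest located minimum; the numbers compared are barriers at B3LYP-D3(BJ)/def2-SVP in the gas phase; two barriers that lie 1.0 kcal/mol or less apart count as too close to call; both kinds of energy are computed on one set of geometries, optimised at B3LYP-D3(BJ)/def2-SVP, with the harmonic frequencies from there; 298.15 K and 1 atm, ideal gas, are the conditions of the free energies.

In electronic energy one finds a barrier of 6.6 kcal/mol for the cyclopropyl member and of 4.4 kcal/mol for the (methoxycarbonyl)methyl member; the (methoxycarbonyl)methyl member's is the lower by 2.2 kcal/mol.

In free energy the barrier is 8.4 kcal/mol for the cyclopropyl member and 6.0 kcal/mol for the (methoxycarbonyl)methyl member: the two lie 2.4 kcal/mol apart, and the (methoxycarbonyl)methyl member has the lower barrier.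

The cyclopropyl member's barrier moves by +1.8 kcal/mol from electronic energy to free energy, the (methoxycarbonyl)methyl member's by +1.6 kcal/mol; the gap, the (methoxycarbonyl)methyl member's barrier less the cyclopropyl member's, goes from -2.2 kcal/mol to -2.4 kcal/mol: a move of 0.2 kcal/mol.

For the 182 pairs counted in this class, which 134 reactions make up, a gap moves by 0.3 kcal/mol in the median where a barrier moves by 1.6 kcal/mol (sizes alone), and by 0.6 kcal/mol or less in eight pairs of ten; of the 117 pairs whose gap is called in electronic energy, the order in free energy is the same in 106, the reverse in none and too close to call in 11; this pair is among those counted.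

As for a further pair of this class, the gap in free energy is usually found within 0.6 kcal/mol of the gap in electronic energy; a single barrier is another matter: its median move, 1.6 kcal/mol, is at least twice the gap's, 0.3 kcal/mol; these numbers are on the change of the kind of energy alone, not on how true the harmonic treatment is.

This pair's own move of the gap, 0.2 kcal/mol, lies within the 0.6 kcal/mol that covers eight cases of ten; the pair's order holds: the (methoxycarbonyl)methyl member has the lower barrier in electronic energy and in free energy.

How often such an estimate holds was counted on some computed cases of the class; for further cases it may hold less often.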